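`C=C([C:4](C)=[O:8])[CH:5](N)[OH:3]`

Seeing the two structures, the forecaster thought of an internal redox swap. The forecaster pictured H5 leaving C5 as something hydride-like for the ketone carbon C4, and it pictured H3 going over as a proton to O8.

What can be read off the drawing: the reactant is `C=C([C:4](C)=[O:8])[CH:5](N)[OH:3]` and the product is `C=C([CH:4](C)[OH:8])[C:5](N)=[O:3]`. C4 and C5 both hang on the same alkene carbon. C5 carries the amino group, H5 and the hydroxyl oxygen O3; C4 carries a methyl group and the carbonyl oxygen O8. Between reactant and product, C5-H5 breaks and C4-H5 forms. Likewise O3-H3 breaks and O8-H3 forms. The bond C5-O3 rises to a double bond, and C4-O8 drops to a single bond. The product is one molecule.

On to the guesses. The forecaster reasoned that a hydride bridging two carbons held apart by a third should have poor overlap, so the barrier would be raised by that. It reasoned that the amino group on C5 should steady the positive character growing there, and that the conjugated ketone should take up a hydride reasonably well, so the barrier was expected to be tempered. The forecaster judged the proton shift to be the easier of the two transfers. It therefore expected H3 to sit roughly between the two oxygens at the saddle point, while H5 was expected to be still comparatively distant from C4. Weighing an advanced proton against a slower hydride, the forecaster concluded that the transition state would be central overall.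

Now the calculation. At the saddle point the reacting atoms form a ring of six, and the geometry shows C4-H5 at 1.59 Å and O8-H3 at 1.58 Å and C5-H5 at 1.69 Å and O3-H3 at 1.03 Å at the transition state. For anything beyond distances a convention is needed: bond orders are Wiberg bond orders in the IAO basis and charges are IAO charges, at B3LYP-D3(BJ)/def2-SVP on the data set's geometries. On how far the hydride pair has come: C5-H5 has made 66% of its change in bond order at the transition state, and C4-H5 has made 40% of its change in bond order. On the proton pair: O3-H3 has made 20% of its change in bond order, and O8-H3 has made 18% of its change in bond order. The guess of an advanced proton and a slower hydride does not hold: by these bond orders the hydride is ahead. Comparing the two breaking bonds, the bond order of O3-H3 at the transition state, 0.66, is larger than that of C5-H5, 0.32. For the overall position, on average the four forming and breaking bonds stand at 36% of their change in bond order at the transition state. The calculation also gives a synchronicity of 0.69 at the transition state. The charges show H5 with a charge of -0.11 e at the transition state and H3 with a charge of 0.35 e.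

For the energies, note to self: what follows is electronic energy at B3LYP-D3/TZVP in the gas phase wherever nothing else is named, with each barrier counted from the reactant as the data set optimised it on its own. The energies are the RGD1 data set's own, at B3LYP-D3/TZVP; the set assigned the saddle point to this reaction with a trained classifier and reports no path followed from it at a DFT level; bond orders and charges are ours, at B3LYP-D3(BJ)/def2-SVP on the data set's geometries. The calculation gives a barrier of 54.8 kcal/mol in electronic energy at B3LYP-D3/TZVP in the gas phase (above the reactant as the data set optimised it on its own). Between the two sides it gives a reaction energy of -13.4 kcal/mol in electronic energy at B3LYP-D3/TZVP in the gas phase (between the molecules of the two sides, each as the data set optimised it on its own). For the way back it gives a reverse barrier of 68.3 kcal/mol in electronic energy at B3LYP-D3/TZVP in the gas phase (above the product as the data set optimised it on its own).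

Verdicts, item by item. On the height: the blind forecast of 36.0 kcal/mol for the barrier in electronic energy at B3LYP-D3/TZVP in the gas phase (above the reactant as the data set optimised it on its own) came out 18.8 kcal/mol too low. On where the saddle point sits: the blind forecast that the transition state would be central does not hold: the saddle point is early. On the new bond to carbon: the blind forecast of 1.42 Å for C4-H5 at the transition state came out 0.17 Å too short. On the new bond to oxygen: the forecast of 1.20 Å for O8-H3 came out 0.38 Å too short.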